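A: The forecaster could see the drawn structures and the bonds that change, but it could see no calculated number. The reaction as drawn is `NC(=O)c1cn2nc(-c3ccc(Oc4ccccc4)cc3)cc2[n:9]c1.C[CH2:3][Br:1]>>C[CH2:3][n+:9]1cc(C(N)=O)cn2nc(-c3ccc(Oc4ccccc4)cc3)cc21.[Br-:1]`.

B: What can anyone read off that drawing?

A: N9 stands in the six-membered ring, bonded to the ring-junction carbon and to a ring carbon that carries hydrogen. C3 carries a methyl group and Br1. On the right, N9 bears the ethyl group and a positive charge, and Br1 is a bromide anion. N9-C3 forms and C3-Br1 breaks.

The reaction is a substitution of halide by the ring nitrogen of a pyridine-type heteroarene.

B: What would somebody with only those structures reason about the nitrogen?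

A: The forecaster reasoned that the lone pair of N9 would be available in the ring plane. It reasoned that the ring would be electron-poor, and that the bridgehead nitrogen and the carboxamide group would reduce the basicity of N9.

B: And the bromoethane?

A: The forecaster thought that the methyl group on C3 would add to the barrier. Bromide should be a good leaving group, but a change from neutral molecules to an ion pair should stay costly. The forecaster assumed that attractive interactions with the large substrate would offset part of that cost.

B: What shape of transition state would follow from that?

A: The forecaster reasoned that charge separation would find no relief, so the transition state should be late and strongly polar. It expected the forming N9-C3 bond to be fairly advanced, and it expected C3-Br1 to be stretched beyond its normal length.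

B: Now the calculation. What stands behind its numbers?

A: Geometries and energies come from OrbMol v2, a neural network potential.

Gas-phase electronic energy is meant, and barriers count from the separated molecules, unless said otherwise.

B: How high is the barrier?

A: The calculation gives a 32.0 kcal/mol barrier. The blind forecast of 28.0 kcal/mol for the barrier lies 4.0 kcal/mol under the calculated value. Only one starting conformer was followed.

B: And the new bond?

A: Wiberg bond orders and charges come from GFN2-xTB. The optimised product has N9-C3 at 1.49 Å at the product end of the path. The saddle point shows a bond order of 0.45 for N9-C3 at the transition state and N9-C3 at 1.89 Å at the transition state. The forecast of 2.00 Å for N9-C3 is 0.11 Å longer than the calculated value.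

B: What about the bond to bromine?

A: The reactant has C3-Br1 at 1.95 Å at the reactant end of the path. The saddle point shows a bond order of 0.41 for C3-Br1 at the transition state and C3-Br1 at 2.58 Å at the transition state. The forecast of 2.55 Å for C3-Br1 is 0.03 Å shorter than the calculated value. The potential learned to reproduce ωB97M-V/def2-TZVPD energies and forces.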